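Which groups sit on the reacting atoms? In `C[C:9]#[N+:6][N-:5]/[C:7](C)=[N:8]/c1ccc(Cl)cc1>>C[c:9]1[n:6][n:5][c:7](C)[n:8]1-c1ccc(Cl)cc1`, a methyl group sits on C9, another methyl group sits on C7, and a para-chlorophenyl group sits on N8. N5 and N6 carry no group at all.

How are these atoms joined in the reactant? They form an open chain of five atoms. C9 is triple-bonded to N6, which bears the formal plus charge. N6 is bonded to N5, which bears the formal minus charge. N5 is singly bonded to C7, and C7 is doubly bonded to N8. The chain therefore has C9 at one end and N8 at the other, with N6, N5 and C7 between them.

Which bond has to form? C9 and N8 are the two ends of that chain, and joining them closes a ring, so C9-N8 forms. That is the one new bond of the step, and no bond breaks. The methyl groups and the para-chlorophenyl group stay where they are, each on the atom that carried it in the reactant.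

What does the product look like? It is `Cc1nnc(C)n1-c1ccc(Cl)cc1`, a five-membered triazole ring of two carbons and three nitrogens. The two adjacent ring nitrogens carry no group. The third ring nitrogen carries the para-chlorophenyl group and stands between the two carbons that bear the methyl groups. The drawn product has no formal charges: the plus and the minus of the reactant have both gone.

How high is the saddle point between these two structures? Each number in a solvent rests on single points at the gas-phase geometries, in electronic energy at B3LYP-D3(BJ)/def2-SVP, and is set against the gas phase; the barrier is counted from the minimum at the reactant end of the path; up to 0.5 kcal/mol counts as about the same. The calculation finds a barrier of 5.2 kcal/mol in the gas phase.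

The conductor-like model raises the barrier by 0.9 kcal/mol in acetonitrile and raises it by 0.5 kcal/mol in toluene: the second counts as about the same as in the gas phase. SMD raises the barrier by 1.0 kcal/mol in acetonitrile and raises it by 0.7 kcal/mol in toluene. Which of the two continuum models is used, the conductor-like one or SMD, moves the barrier by no more than 0.5 kcal/mol for either solvent.

Charges are IAO charges. The labelled atoms are the methyl-bearing carbon C9, the chain nitrogens N6 and N5, the methyl-bearing carbon C7 and the aryl-bearing nitrogen N8: C9-N8 forms, N5-C7 gains double-bond character, C9-N6 gives up its triple bond and C7-N8 gives up its double bond. At the transition state the labelled atoms bear about as much charge, signs aside, as at the reactant end of the path. Take 100 steps computed alike whose labelled atoms bear about as much charge, signs aside, at the transition state: acetonitrile in the conductor-like model lowers the barrier in 46 of them, leaves it about the same in 36 and raises it in 18; this step is among the 18 with the higher barrier; in SMD acetonitrile raises this step's barrier.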